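I begin with the drawing: `C[N+:10](=[CH2:2])[CH-:7]/[CH:9]=[C:4](/[N+](=O)[O-])[CH3:5]>>C[N:10]([CH3:2])/[CH:7]=[CH:9]\[C:4]([N+](=O)[O-])=[CH2:5]`. C5 is a methyl carbon on C4, and C4 also carries the nitro group. H5 stands on C5. C4 is double-bonded to C9, and C9 is bonded to C7. C7 bears the formal minus charge and is bonded to N10. N10 bears the formal plus charge, carries a methyl group and is double-bonded to C2, a methylene end.

Now I compare the two sides. The H5-C5 bond breaks and the H5-C2 bond forms. C5-C4 rises to a double bond. C4-C9 drops to a single bond. C9-C7 rises to a double bond. N10-C2 drops to a single bond. On the right, N10 carries two methyl groups and no formal charge. The step drawn here, read from left to right, is a [1,6] shift of hydrogen from a methyl group, cis to the dipole on the far carbon of the vinyl group, to the methylene end of a vinyl azomethine ylide, giving an N-methyl-1-aminodiene.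

The saddle point and the minima on both sides were optimised at B3LYP-D3(BJ)/def2-SVP in the gas phase. Every other level is a single point on those geometries. I have three open questions. How high is the barrier at the geometry's own level? What does each single point give? What energy separates the two ends of the path?

Here the level is B3LYP-D3(BJ)/def2-SVP in the gas phase, energies are told in electronic energy and a barrier is measured from the minimum at the reactant end of the path, save where something else is named. The calculation finds a barrier that comes to 5.1 kcal/mol above the minimum at the reactant end of the path, in electronic energy at B3LYP-D3(BJ)/def2-SVP in the gas phase.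

I turn to the single points and take them one by one. I start with a barrier that comes to 5.9 kcal/mol above the minimum at the reactant end of the path, in electronic energy at B3LYP/6-31G(d)//B3LYP-D3(BJ)/def2-SVP in the gas phase. Beside it I put a barrier that comes to 5.6 kcal/mol above the minimum at the reactant end of the path, in electronic energy at B3LYP-D3(BJ)/6-31G(d)//B3LYP-D3(BJ)/def2-SVP in the gas phase. My list continues with a barrier that comes to 5.7 kcal/mol above the minimum at the reactant end of the path, in electronic energy at M06-2X/6-31G(d)//B3LYP-D3(BJ)/def2-SVP in the gas phase. Then comes a barrier that comes to 6.9 kcal/mol above the minimum at the reactant end of the path, in electronic energy at M06-2X/6-311+G(d,p)//B3LYP-D3(BJ)/def2-SVP in the gas phase. I close the barriers with a barrier that comes to 7.3 kcal/mol above the minimum at the reactant end of the path, in electronic energy at M06-2X/def2-TZVP//B3LYP-D3(BJ)/def2-SVP in the gas phase.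

Now the two ends of the path, in the order I used for the barriers. The geometry's own level assigns the step a -15.3 kcal/mol reaction energy between the minima at the two ends of the path, in electronic energy at B3LYP-D3(BJ)/def2-SVP in the gas phase. The opening single point yields a -15.8 kcal/mol reaction energy between the minima at the two ends of the path, in electronic energy at B3LYP/6-31G(d)//B3LYP-D3(BJ)/def2-SVP in the gas phase. The next entry in my notes is a -15.6 kcal/mol reaction energy between the minima at the two ends of the path, in electronic energy at B3LYP-D3(BJ)/6-31G(d)//B3LYP-D3(BJ)/def2-SVP in the gas phase. After it I write a -18.8 kcal/mol reaction energy between the minima at the two ends of the path, in electronic energy at M06-2X/6-31G(d)//B3LYP-D3(BJ)/def2-SVP in the gas phase. Then I have a -18.0 kcal/mol reaction energy between the minima at the two ends of the path, in electronic energy at M06-2X/6-311+G(d,p)//B3LYP-D3(BJ)/def2-SVP in the gas phase. The final entry is a -17.9 kcal/mol reaction energy between the minima at the two ends of the path, in electronic energy at M06-2X/def2-TZVP//B3LYP-D3(BJ)/def2-SVP in the gas phase.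

One question remains. How does each single-point barrier stand against the barrier at the geometry's own level? I keep the order and go through them. I begin at the top of my list: with B3LYP-D3(BJ)/def2-SVP as the reference, B3LYP/6-31G(d)//B3LYP-D3(BJ)/def2-SVP moves the barrier, counted from the minimum at the reactant end of the path, by no more than 0.8 kcal/mol, in electronic energy in the gas phase: the two values count as about the same. On the next line, with B3LYP-D3(BJ)/def2-SVP as the reference, B3LYP-D3(BJ)/6-31G(d)//B3LYP-D3(BJ)/def2-SVP moves the barrier, counted from the minimum at the reactant end of the path, by no more than 0.5 kcal/mol, in electronic energy in the gas phase: the two values count as about the same. I move down one entry: with B3LYP-D3(BJ)/def2-SVP as the reference, M06-2X/6-31G(d)//B3LYP-D3(BJ)/def2-SVP moves the barrier, counted from the minimum at the reactant end of the path, by no more than 0.6 kcal/mol, in electronic energy in the gas phase: the two values count as about the same. The line below it gives this: with B3LYP-D3(BJ)/def2-SVP as the reference, M06-2X/6-311+G(d,p)//B3LYP-D3(BJ)/def2-SVP gives a barrier, counted from the minimum at the reactant end of the path, that is 1.8 kcal/mol higher, in electronic energy in the gas phase. I finish the list with the remaining level: with B3LYP-D3(BJ)/def2-SVP as the reference, M06-2X/def2-TZVP//B3LYP-D3(BJ)/def2-SVP gives a barrier, counted from the minimum at the reactant end of the path, that is 2.2 kcal/mol higher, in electronic energy in the gas phase.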